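Student: In this bicyclic amino ketone a hydrogen is drawn moving from carbon to the neighbouring nitrogen; how do I follow that move along its path?

Tutor: Begin with what the drawing shows. The reactant is `C[C@@]12C(=O)C[C@@H:4]1[NH:1]2`. N1 is a ring nitrogen that carries one hydrogen of its own, and it sits in a three-membered ring with C4 and with the carbon that bears the methyl group. C4 carries H4 and is joined on its other side to a methylene group, which leads on to the ketone carbon. That ketone carbon is bonded in turn to the methyl-bearing carbon, so a four-membered ring shares an edge with the three-membered one. The product is `C[C@@]12C(=O)C[C-:4]1[NH2+:1]2`. There N1 holds two hydrogens and a formal positive charge, and C4 has no hydrogen and a formal negative charge. The carbon skeleton is drawn the same on both sides.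

Two bonds change. C4-H4 breaks. N1-H4 forms. N1 and C4 are already bonded to each other, so the reacting atoms N1, C4 and H4 close a ring of three atoms at the transition state.

Three questions are open. How high is the barrier? Where on the path does the transition state lie? How far has each of the two bonds changed at a given point?

Two conventions come before any number. For the bonds, by bond order is meant the Wiberg bond order in the IAO basis. For the energies, barriers are counted from the minimum at the reactant end of the path; unless something else is named they are given in electronic energy, in the gas phase, at B3LYP-D3(BJ)/def2-SVP.

Now walk from the reactant end, and keep your eye on H4 and its distances to C4 and to N1. The calculation gives a point on the climb: at 28% of the stretch of the path in which the bonds change the electronic energy at B3LYP-D3(BJ)/def2-SVP in the gas phase is 60.5 kcal/mol above the minimum at the reactant end of the path, with N1-H4 at 1.38 Å (bond order 0.24), C4-H4 at 1.21 Å (0.67).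

Next, ask for the top of the profile. According to the calculation, the transition state lies at 48% of the stretch of the path in which the bonds change. By the calculation's own measure, judged by how far the bond changes have come, the transition state is central. The height there comes out of the calculation as a 65.7 kcal/mol barrier in electronic energy above the minimum at the reactant end of the path at B3LYP-D3(BJ)/def2-SVP in the gas phase. A second energy on the same geometry gives a 63.9 kcal/mol barrier in electronic energy above the minimum at the reactant end of the path at ωB97M-V/def2-TZVP//B3LYP-D3(BJ)/def2-SVP in the gas phase.

What about the two bonds, each taken by itself? The calculation finds that C4-H4 is half changed at 43% of the stretch of the path in which the bonds change, and that N1-H4 is half changed at 44% of that stretch. As for the form of the profile, the path runs in one stage.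

Finally, look beyond the top, toward the product end, and ask again where H4 stands between its two partners and what the energy is there. The calculation finds that at 73% of the stretch of the path in which the bonds change the electronic energy at B3LYP-D3(BJ)/def2-SVP in the gas phase is 62.5 kcal/mol above the minimum at the reactant end of the path, with N1-H4 at 1.05 Å (bond order 0.75), C4-H4 at 1.66 Å (0.14).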